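We begin at the reactant end of the path, with every bond still as drawn, and we put the whole reaction on the board: `C[N-:4][N+:6]#[C:2]C(F)(F)F.CC(C)OC[C:9]#[CH:3]>>CC(C)OC[c:9]1[n:4](C)[n:6][c:2](C(F)(F)F)[cH:3]1`.

Take the left side atom by atom. The first partner is `C[N-:4][N+:6]#[C:2]C(F)(F)F`, a chain of three atoms, C2, N6 and N4. A triple bond is drawn between C2 and N6 and a single bond between N6 and N4. N4 carries the methyl group and a formal negative charge, N6 carries a formal positive charge, and C2 carries the trifluoromethyl group. The second partner is `CC(C)OC[C:9]#[CH:3]`, with a triple bond drawn between C3 and C9. C3 is the terminal carbon and bears the hydrogen. C9 bears a methylene group, and that methylene leads through an oxygen to the isopropyl group.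

As drawn, from left to right, this step is a 1,3-dipolar cycloaddition of a nitrile imine to an alkyne.

Now the right side. C2 and C3 are joined there, and so are N4 and C9, so two new bonds form, C2-C3 and N4-C9, and a ring of five atoms closes. Walking around that ring, we pass C2, C3, C9, N4 and N6. N4 keeps its methyl group and stands next to C9 with its side chain. N6 stands between N4 and C2. C3 keeps its hydrogen and stands between C2 and C9. The bonds C3-C9, C2-N6 and N6-N4 lie in that ring as well. No atom leaves, and neither formal charge remains in the drawing of the product.

For what comes next, energies are given in electronic energy at B3LYP-D3(BJ)/def2-SVP in the gas phase, unless something else is named, and a barrier is counted from the complex of the two partners. Likewise, the bond orders are of Wiberg's kind, in the IAO basis and the charges are IAO charges.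

Where does the transition state lie? The transition state is reached at 19% of the stretch of the path in which the bonds change. We look at C2-C3 and N4-C9 there: at 19% of the stretch of the path in which the bonds change the electronic energy at B3LYP-D3(BJ)/def2-SVP in the gas phase is 7.8 kcal/mol above the complex of the two partners, with C2-C3 at 2.30 Å (bond order 0.22), N4-C9 at 2.52 Å (0.15).

How high is that saddle point? In the calculation we have a barrier of 7.8 kcal/mol in electronic energy above the complex of the two partners at B3LYP-D3(BJ)/def2-SVP in the gas phase. Right beside it stands a barrier of 10.9 kcal/mol in electronic energy above the complex of the two partners at ωB97M-V/def2-TZVP//B3LYP-D3(BJ)/def2-SVP in the gas phase.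

Is this transition state early or late? Early or late is judged here by the bond orders: on average the two forming bonds have come 14% of their way at the transition state (early under 40%, late over 60%), which makes it early; the place on the way, in per cent of the stretch, is a second measure. The path has a single stage.

Next we watch C2-C3 and N4-C9 once more: at 76% of the stretch of the path in which the bonds change the electronic energy at B3LYP-D3(BJ)/def2-SVP in the gas phase is 54.2 kcal/mol below the complex of the two partners, with C2-C3 at 1.51 Å (bond order 1.13), N4-C9 at 1.85 Å (0.86). The path goes on beyond the point at 76% of that stretch: the energy there is still 58.4 kcal/mol above the minimum at the product end of the path. The calculation gives a -112.6 kcal/mol reaction energy in electronic energy between the minima at the two ends of the path at B3LYP-D3(BJ)/def2-SVP in the gas phase.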